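Notes to self on a carbon-carbon bond adding across an alkene. The forecaster could see the two drawn structures, the list of bonds that change, and the level and medium asked for. It could see no energy, no geometry and no bond order from the calculation.

The drawn step is `N[C:7](=O)[C:5](=O)C[CH:9]=[CH2:4]>>N[C:7](=O)[CH2:4][CH:9]1C[C:5]1=O`. The reactant `[CH2:4]=[CH:9]C[C:5](=O)[C:7](N)=O` has two neighbouring carbonyl carbons, the amide carbon C7 and the ketone carbon C5, and a terminal alkene made of C9 and C4, with one methylene group between C5 and C9. In the product `N[C:7](=O)[CH2:4][CH:9]1C[C:5]1=O` the ketone carbon stands in a three-membered ring with C9 and that methylene carbon, and the amide group hangs on C4 outside the ring. So C7-C5 breaks, C5-C9 forms, C7-C4 forms, and C9-C4 drops to a single bond. The reacting atoms form a ring of four atoms at the transition state.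

Now the forecast. The forecaster reasoned that a sigma bond adding thermally to a pi bond through four centres would have no easy orbital route. It expected a strongly distorted geometry at the saddle point for that reason. The forecaster thought that the link between two carbonyl carbons would be weak and should help somewhat. Against that, the forecaster argued that the small ring would be costly and that the product would give up the conjugation of the two carbonyl groups. From these points it expected a very high barrier. The forecaster judged that the reaction would cost energy overall, so it expected a late transition state that would look like the product. For the two new bonds, the forecaster pictured C5 as electrophilic and C9 as nucleophilic, so it expected the ring-closing contact to be the shorter one. The migrating amide carbon should, in the forecaster's view, reach C4 from a longer distance.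

On to the optimised saddle point, geometry before anything else. The migrating carbon sits with a C7-C4 distance of 2.08 Å at the transition state, against a C7-C4 distance of 1.53 Å at the product end of the path. The blind forecast of 2.25 Å for C7-C4 at the transition state came out 0.17 Å too long. The ring closure shows a C5-C9 distance of 1.60 Å, to be set beside a C5-C9 distance of 1.48 Å at the product end of the path. For this contact, the blind forecast of 2.05 Å for C5-C9 at the transition state came out 0.45 Å too long. The old link between the carbonyl carbons has a C7-C5 distance of 2.03 Å, starting from a C7-C5 distance of 1.55 Å at the reactant end of the path.

How far have the bonds come? A convention is needed here: the charges are IAO charges and the bond orders are of Wiberg's kind, in the IAO basis, at B3LYP-D3(BJ)/def2-SVP. By that count C7-C4 stands at 41% of its change in bond order at the transition state, and C5-C9 stands at 69% of its change in bond order. For the breaking bond, C7-C5 stands at 62% of its change in bond order. The alkene bond appears as C9-C4 with a bond order of 1.15. Over the set, the three forming and breaking bonds have made 57% of their change in bond order on average. Where the saddle point lies on the path: the blind forecast that the transition state would be late does not hold: the saddle point is central.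

Last, the energies. Convention for these: barriers are counted from the minimum at the reactant end of the path; unless something else is named they are given in electronic energy, in the gas phase, at ωB97M-V/def2-TZVP//B3LYP-D3(BJ)/def2-SVP. The product side comes with a reaction energy of 19.2 kcal/mol in electronic energy between the minima at the two ends of the path at ωB97M-V/def2-TZVP//B3LYP-D3(BJ)/def2-SVP in the gas phase. As a check on the method, the geometry level itself has a barrier in electronic energy above the minimum at the reactant end of the path at B3LYP-D3(BJ)/def2-SVP in the gas phase that comes to 84.5 kcal/mol. A second functional yields a barrier in electronic energy above the minimum at the reactant end of the path at M06-2X/def2-TZVP//B3LYP-D3(BJ)/def2-SVP in the gas phase that comes to 83.0 kcal/mol. The reference value is a barrier in electronic energy above the minimum at the reactant end of the path at ωB97M-V/def2-TZVP//B3LYP-D3(BJ)/def2-SVP in the gas phase that comes to 85.6 kcal/mol. On the height of the climb, the blind forecast of 62.0 kcal/mol for the barrier in electronic energy above the minimum at the reactant end of the path at ωB97M-V/def2-TZVP//B3LYP-D3(BJ)/def2-SVP in the gas phase came out 23.6 kcal/mol too low.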